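Question: how high is the barrier of the step `CC(=O)O[C:6]1=[CH:9][C:2](=O)[C@H:5]1Cl>>CC(=O)O/[C:6]([CH:9]=[C:2]=O)=[CH:5]/Cl`, and which numbers can be quoted for it?

C5 carries the chlorine and a hydrogen and is bonded to the carbonyl carbon C2 and to C6. C6 carries the acetoxy group through its ester oxygen and is double-bonded to C9, which has one hydrogen and is bonded to C2. The reactant has a four-membered ring. As the two sides are drawn, C2-C5 breaks, C2-C9 rises to a double bond, C6-C5 rises to a double bond and C9-C6 drops to a single bond. As drawn, from left to right, this step is an electrocyclic ring opening of a cyclobutenone to a vinylketene.

From these structures one would expect relief of the four-membered ring to keep the barrier below that of a plain carbon-carbon cleavage. The forecaster pictured the chlorine on C5 turning inward toward the forming ketene. That inward turn should raise the barrier through repulsion between the chlorine lone pairs and the breaking bond. The ester oxygen on C6 should give the transition state some stabilisation. For the reaction energy, the forecaster reasoned that ring relief would be set against the loss of a carbon-carbon single bond in exchange for a weaker pi bond. It also reasoned that the ketene would be inherently less stable. Conjugation of the acetoxy and chlorovinyl groups with the ketene should compensate in part, and the inward chlorine should add a small cost. The forecaster expected the opening to be slightly uphill.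

For the energies, what follows is electronic energy at ωB97M-V/def2-TZVP on geometries from B3LYP-D3(BJ)/def2-SVP in the gas phase wherever nothing else is named, with each barrier counted from the reactant at its lowest located minimum. The calculation gives a 32.9 kcal/mol barrier in electronic energy above the reactant at its lowest located minimum at ωB97M-V/def2-TZVP//B3LYP-D3(BJ)/def2-SVP in the gas phase. The blind forecast of 31.0 kcal/mol for the barrier in electronic energy above the reactant at its lowest located minimum at ωB97M-V/def2-TZVP//B3LYP-D3(BJ)/def2-SVP in the gas phase came out 1.9 kcal/mol too low, which counts as a hit.

Zero-point energy enters next, with a 31.2 kcal/mol barrier in electronic energy with zero-point energy above the reactant at its lowest located minimum at ωB97M-V/def2-TZVP//B3LYP-D3(BJ)/def2-SVP in the gas phase. The thermal terms bring a 31.2 kcal/mol barrier in enthalpy above the reactant at its lowest located minimum at ωB97M-V/def2-TZVP//B3LYP-D3(BJ)/def2-SVP in the gas phase. Passing to free energy yields a 31.2 kcal/mol barrier in free energy (harmonic, 1 atm) above the reactant at its lowest located minimum at ωB97M-V/def2-TZVP//B3LYP-D3(BJ)/def2-SVP in the gas phase. The Grimme treatment of the low modes gives a 31.2 kcal/mol barrier in free energy (low modes after Grimme, 1 atm) above the reactant at its lowest located minimum at ωB97M-V/def2-TZVP//B3LYP-D3(BJ)/def2-SVP in the gas phase. A standard state names the pressure or concentration at which each species is taken to be present when its free energy is quoted. Changing that state gives a 31.2 kcal/mol barrier in free energy (low modes after Grimme, 1 M) above the reactant at its lowest located minimum at ωB97M-V/def2-TZVP//B3LYP-D3(BJ)/def2-SVP in the gas phase. Going from electronic energy to free energy (low modes after Grimme, 1 M) at B3LYP-D3(BJ)/def2-SVP in the gas phase lowers the barrier, counted from the reactant at its lowest located minimum, by 1.7 kcal/mol.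

Where the step leads is the last question. The path ends with a reaction energy in electronic energy between the minima at the two ends of the path at ωB97M-V/def2-TZVP//B3LYP-D3(BJ)/def2-SVP in the gas phase that comes to 2.7 kcal/mol. The same two minima show a reaction energy in electronic energy between the minima at the two ends of the path at B3LYP-D3(BJ)/def2-SVP in the gas phase that comes to -0.3 kcal/mol. The two sides, relaxed apart, have a reaction energy in electronic energy between the separate, relaxed molecules of the two sides at ωB97M-V/def2-TZVP//B3LYP-D3(BJ)/def2-SVP in the gas phase that comes to 2.2 kcal/mol. For the overall balance, the blind forecast of 4.0 kcal/mol for the reaction energy in electronic energy between the separate, relaxed molecules of the two sides at ωB97M-V/def2-TZVP//B3LYP-D3(BJ)/def2-SVP in the gas phase came out 1.8 kcal/mol too high, which counts as a hit.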